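Which bonds have to be made and broken in `N#Cc1ccc([C:7](c2ccc(C#N)cc2)=[O+:5][O-:3])cc1.[OH2:9]>>N#Cc1ccc([C:7](c2ccc(C#N)cc2)([O:5][OH:3])[OH:9])cc1`?

Two bonds have to be made and one has to be broken: C7-O9 and O3-H9 form, and O9-H9 breaks. As drawn, from left to right, this step is an addition of the O-H bond of a single water or alcohol molecule across a carbonyl oxide, computed in the gas phase.

Take the left side of the arrow. The carbonyl oxide has C7 at its centre. Two identical six-membered carbon rings are attached directly to C7, and each ring bears a cyano group at the position opposite its link to C7. C7 is double-bonded to O5, and O5 is singly bonded to O3, the terminal atom of the chain. O5 bears a formal positive charge and O3 a formal negative charge. The partner is water, which is O9 with two hydrogens, one of them named H9.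

The right side of the arrow holds one neutral molecule, which contains every atom of both reactants. H9 passes from O9 to O3. C7-O5 drops to a single bond. The formal charges of O5 and O3 are gone from the drawing.

Now look at each reacting atom in turn. On the left, C7 has three bonded neighbours, two ring carbons and O5; on the right it has four, with O9 as the new one. O3 has the single neighbour O5 on the left, and on the right it has O5 and the former H9, which makes a hydroperoxy group on C7. O9 has two hydrogens as neighbours on the left, and on the right its neighbours are C7 and one hydrogen, which makes a hydroxy group on C7. Two oxygens, O5 and O9, stand on C7 in the product, beside the two rings.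

Each reaction energy is taken between the separate, relaxed molecules of the two sides; all energies are electronic energies in the gas phase; one set of geometries, optimised at B3LYP-D3(BJ)/def2-SVP, serves both levels. At B3LYP/def2-SVP this step's reaction energy is -39.2 kcal/mol; at B3LYP-D3(BJ)/def2-SVP it is -42.7 kcal/mol; the shift is -3.5 kcal/mol. Within the class, over 95 counted steps, the shift has its median at -4.5 kcal/mol; -6.9 kcal/mol to -2.8 kcal/mol holds eight of ten; this step is among those counted and lies inside that span. For a further step in this class, the class's rule gives that step's reaction energy at B3LYP-D3(BJ)/def2-SVP as the one at B3LYP/def2-SVP less 4.5 kcal/mol, usually to within 2.4 kcal/mol, as far as that span reaches from the median; such a margin covers the move from one level to the other and says nothing of the error left at the second. This step by the rule: -39.2 kcal/mol less 4.5 kcal/mol comes to -43.7 kcal/mol, where B3LYP-D3(BJ)/def2-SVP gives -42.7 kcal/mol, 1.0 kcal/mol away, inside the margin.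

How often such an estimate holds was counted on some computed cases of the class; for further cases it may hold less often.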